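`C[Si](C)(C)Cc1ccc[n:9][c:5]1[N:2]=[N+:1]=[N-:4]`

I start with the drawing. An azide group sits on C5, attached through N2, and the chain runs N2, N1, N4, with the plus charge on N1 and the minus charge on N4. C5 is a carbon of a six-membered ring. One ring neighbour of C5 is the ring nitrogen N9. The other ring neighbour carries a methylene group, and that methylene carries a trimethylsilyl group. So N9 and N2 are both bonded to C5. I write the step out: `C[Si](C)(C)Cc1ccc[n:9][c:5]1[N:2]=[N+:1]=[N-:4]>>C[Si](C)(C)Cc1ccc[n:9]2[c:5]1[n:2][n:1][n:4]2`. As drawn, from left to right, this step is an azide-tetrazole ring closure. N9-N4 is the new bond. The product as drawn has a five-membered ring of four nitrogens and one carbon, fused to the six-membered ring. The silyl side chain stays on its carbon.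

Now the computed path. The saddle point and the minima on both sides were optimised at B3LYP-D3(BJ)/def2-SVP. Every other level I use is a single point on those geometries. I put my questions down. How high is the barrier at each level? What does the reaction energy come to at each level? How far does each barrier lie from the one at the geometry's own level? The level is B3LYP-D3(BJ)/def2-SVP in the gas phase and the energies are given in electronic energy, unless something else is named; a barrier is counted from the reactant at its lowest located minimum.

My reference number is a barrier of 20.0 kcal/mol in electronic energy above the reactant at its lowest located minimum at B3LYP-D3(BJ)/def2-SVP in the gas phase. I go through the single points one functional after another. The first one gives a barrier of 23.4 kcal/mol in electronic energy above the reactant at its lowest located minimum at M06-2X/def2-TZVP//B3LYP-D3(BJ)/def2-SVP in the gas phase. Next comes a barrier of 20.0 kcal/mol in electronic energy above the reactant at its lowest located minimum at PBE0-D3(BJ)/def2-TZVP//B3LYP-D3(BJ)/def2-SVP in the gas phase. The third single point, with its own basis set, has a barrier of 20.9 kcal/mol in electronic energy above the reactant at its lowest located minimum at ωB97X-D/6-311+G(d,p)//B3LYP-D3(BJ)/def2-SVP in the gas phase.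

Now I turn to the two ends of the step and keep the same sequence. I begin with a -0.9 kcal/mol reaction energy in electronic energy between the separate, relaxed molecules of the two sides at B3LYP-D3(BJ)/def2-SVP in the gas phase. The first single point has a -4.2 kcal/mol reaction energy in electronic energy between the separate, relaxed molecules of the two sides at M06-2X/def2-TZVP//B3LYP-D3(BJ)/def2-SVP in the gas phase. Next comes a -6.6 kcal/mol reaction energy in electronic energy between the separate, relaxed molecules of the two sides at PBE0-D3(BJ)/def2-TZVP//B3LYP-D3(BJ)/def2-SVP in the gas phase. The third single point has a -5.5 kcal/mol reaction energy in electronic energy between the separate, relaxed molecules of the two sides at ωB97X-D/6-311+G(d,p)//B3LYP-D3(BJ)/def2-SVP in the gas phase.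

Back to the barrier, one level at a time, in the same sequence. I take the first single point again: going from B3LYP-D3(BJ)/def2-SVP to M06-2X/def2-TZVP//B3LYP-D3(BJ)/def2-SVP, in electronic energy in the gas phase, raises the barrier, counted from the reactant at its lowest located minimum, by 3.5 kcal/mol. On to the second: going from B3LYP-D3(BJ)/def2-SVP to PBE0-D3(BJ)/def2-TZVP//B3LYP-D3(BJ)/def2-SVP, in electronic energy in the gas phase, moves the barrier, counted from the reactant at its lowest located minimum, by 0.0 kcal/mol, which counts as about the same. And the third: going from B3LYP-D3(BJ)/def2-SVP to ωB97X-D/6-311+G(d,p)//B3LYP-D3(BJ)/def2-SVP, in electronic energy in the gas phase, moves the barrier, counted from the reactant at its lowest located minimum, by 0.9 kcal/mol, which counts as about the same.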